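`COC(=O)[C:2]1=[C:9](O[Si](C)(C)C)[O:5][C:1](=[O:8])[C:6]1=[O:3]`

Bonds to make and break, named by their labels: what becomes of O5-C1, C1-C6, O5-C9, C2-C9, C6-C2 and C1-O8 across `COC(=O)[C:2]1=[C:9](O[Si](C)(C)C)[O:5][C:1](=[O:8])[C:6]1=[O:3]>>COC(=O)[C:2]([C:9](O[Si](C)(C)C)=[O:5])=[C:6]=[O:3].[C-:1]#[O+:8]`? As drawn, from left to right, this step is a loss of carbon monoxide from a furan-2,3-dione to an alpha-oxoketene.

Let us answer that from the drawing. What is the reactant? It is a five-membered ring of C2, C9, O5, C1 and C6, with O5 as its one ring oxygen. C2 and C9 share the ring's carbon-carbon double bond. C2 carries a methyl ester group. C9 carries a trimethylsilyloxy group, attached through its oxygen, and is also joined to O5. C1 is a carbonyl carbon with O8 doubly bonded to it, and it is joined to O5 on one side and to C6 on the other. C6 is a second carbonyl carbon, doubly bonded to O3 and joined to C2. You are looking at two neighbouring carbonyl groups in one ring.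

Which bonds break? Two: O5-C1 and C1-C6. Both belong to C1, and with them gone C1 and O8 stand apart as carbon monoxide, in which C1-O8 is a triple bond. Does any bond form between atoms that were apart? None does. The remaining changes lie along bonds that exist already. O5-C9 rises to a double bond. C2-C9 drops to a single bond. C6-C2 rises to a double bond. And what do you have at the end? The product, `COC(=O)[C:2](=[C:6]=[O:3])[C:9](=[O:5])O[Si](C)(C)C`, is an open chain: new in it are a silyl ester carbonyl at C9 and a ketene unit at C2 and C6.

Barriers from the reactant at its lowest located minimum, in electronic energy, in the gas phase, on geometries optimised at B3LYP-D3(BJ)/def2-SVP. From B3LYP/def2-SVP to B3LYP-D3(BJ)/def2-SVP this step's barrier goes from 23.2 kcal/mol to 22.6 kcal/mol: by -0.6 kcal/mol. Over 219 steps of the class, computed alike, that change has a median of -0.5 kcal/mol; its middle eight tenths run from -1.0 kcal/mol to -0.2 kcal/mol: this step lies inside that span. A small median move, -0.5 kcal/mol: on a next step of this class computed alike allow for 0.5 kcal/mol around the barrier at B3LYP/def2-SVP with the median added: so near the sum came to the barrier at B3LYP-D3(BJ)/def2-SVP in eight of ten or more of these steps. This step's own sum, 22.7 kcal/mol, misses its barrier at B3LYP-D3(BJ)/def2-SVP by 0.1 kcal/mol: within the allowance.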